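A forecaster who is shown only the drawn structures can read connectivity and nothing else. It sees which atoms are bonded, which groups sit on them, and which bonds have to change; it sees no energy, no length and no bond order. The reaction as drawn is `CC(=O)O/[CH:9]=[CH:8]/[CH:4]=[CH2:7].O=C[C:6](Br)=[CH2:1]>>CC(=O)O[C@@H:9]1[CH:8]=[CH:4][CH2:7][CH2:1][C@@:6]1(Br)C=O`. In the naming used below, partner A is `[CH2:7]=[CH:4]/[CH:8]=[CH:9]/OC(C)=O`, which bears C4, C7, C8 and C9, and partner B is `[CH2:1]=[C:6](Br)C=O`, which bears C1 and C6. In partner A the four carbons C9, C8, C4 and C7 make a chain of alternating double and single bonds. C9 carries the oxygen of the acetate group, and C7 is an unsubstituted methylene end. In partner B the double bond joins the methylene carbon C1 to C6, which carries both the bromine atom and the aldehyde group. Two bonds form, C7-C1 and C9-C6, so a six-membered carbocycle closes. C7-C4, C8-C9 and C1-C6 each drop to a single bond, and C4-C8 rises to a double bond. In the product C6 has four substituents other than hydrogen.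

The forecaster reasoned that the oxygen lone pair pushes electron density through the conjugated chain toward the far terminus. It reasoned that the aldehyde group pulls density away from the methylene end of the other molecule. The contact of the two unsubstituted termini was therefore expected to be the tighter of the two at the saddle point. The other contact joins two substituted carbons and builds the quaternary centre, so the forecaster expected it to stay long. For the barrier, the forecaster argued that bromine and the aldehyde group should make the alkene reactive. It expected the attraction between the stacked molecules to bring the electronic barrier down in the gas phase, and it expected the missing overlap of the exo approach to push it somewhat up. On the position of the saddle point along the path, the forecaster judged that it would be central.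

The optimised saddle point has the reacting atoms in a ring of six, in the exo arrangement with the aldehyde carbonyl group s-cis to the C1-C6 double bond. Its vibrational analysis yields a single imaginary frequency of 463i cm-1. The geometry comes first, beginning with the bond between the two methylene ends: the structure shows C7-C1 measuring 2.02 Å at the transition state. On this distance, the forecast of 2.12 Å for C7-C1 was 0.10 Å too long, which counts as a hit. The bond between the two substituted carbons is next, and the same structure has C9-C6 measuring 2.76 Å. The forecast of 2.55 Å for C9-C6 was 0.21 Å too short. At the far end of the path the ring is closed, with C7-C1 measuring 1.54 Å at the product end of the path and C9-C6 measuring 1.57 Å.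

The question of height needs a convention for the energies: barriers are counted from the separated molecules; unless something else is named they are given in electronic energy, in the gas phase, at PBE0-D3(BJ)/def2-TZVP//B3LYP-D3(BJ)/def2-SVP. A decomposition of the saddle point into its two bent fragments tells what the approach costs each of them, and the electronic distortion energy of partner B at B3LYP-D3(BJ)/def2-SVP in the gas phase, 12.0 kcal/mol, is smaller than that of partner A, 14.8 kcal/mol. Against these two costs stands an electronic interaction energy of -20.6 kcal/mol between the two distorted partners at the transition state at B3LYP-D3(BJ)/def2-SVP in the gas phase. The frontier orbitals of the separate molecules tell which pairing carries that interaction, and the gap from the HOMO of partner B to the LUMO of partner A at B3LYP-D3(BJ)/def2-SVP, 6.3 eV, is larger than the gap from the HOMO of partner A to the LUMO of partner B at B3LYP-D3(BJ)/def2-SVP, 3.8 eV. The height itself depends on functional and basis set, and on the geometries optimised at B3LYP-D3(BJ)/def2-SVP, the saddle point's and those of the minima on both sides, the barrier in electronic energy above the separated molecules in the gas phase comes to 6.3 kcal/mol at B3LYP-D3(BJ)/def2-SVP, 11.0 kcal/mol at B3LYP-D3(BJ)/def2-TZVP, 5.0 kcal/mol at PBE0-D3(BJ)/def2-SVP, 10.8 kcal/mol at ωB97X-D/def2-SVP and 8.8 kcal/mol at PBE0-D3(BJ)/def2-TZVP. As to the barrier, the blind forecast of 14.0 kcal/mol for the barrier in electronic energy above the separated molecules at PBE0-D3(BJ)/def2-TZVP//B3LYP-D3(BJ)/def2-SVP in the gas phase was 5.2 kcal/mol too high. The ring closure as a whole comes with a reaction energy in electronic energy between the separate, relaxed molecules of the two sides at PBE0-D3(BJ)/def2-TZVP//B3LYP-D3(BJ)/def2-SVP in the gas phase that comes to -47.1 kcal/mol.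

What remains is how far the electronic reorganisation has come at the saddle point. For this purpose the bond orders are of Wiberg's kind, in the IAO basis and the charges are IAO charges, at B3LYP-D3(BJ)/def2-SVP. Between the fragments, partner A has given up 0.19 e of charge at the transition state. For the two new bonds, C7-C1 has covered 48% of the way to its product bond order at the transition state, and C9-C6 has covered 16% of the way to its product bond order. The motion along the imaginary mode is divided accordingly: of the stretching of the two forming bonds in the imaginary mode, C7-C1 makes up 90%. In the carbon chain of partner A the analysis finds a bond order of 1.43 for C7-C4 at the transition state, a bond order of 1.34 for C4-C8 and a bond order of 1.54 for C8-C9. The double bond of partner B shows a bond order of 1.42 for C1-C6. Over both new bonds, on average the two forming bonds stand at 32% of their change in bond order. Regarding the place of the saddle point on the path, the blind forecast that the transition state would be central does not hold: the transition state is early.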